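Reading the groups off `C[C:6]1=[C:5](c2ccc([N+](=O)[O-])cc2)[CH2:8][CH:10]=[CH:7][CH2:4]1>>C[c:6]1[c:5](-c2ccc([N+](=O)[O-])cc2)[cH:8][cH:10][cH:7][cH:4]1.[H][H]`: the reacting carbons are C4 and C8, each a methylene carbon of the ring. C4 has C6 as a neighbour, and C6 bears the methyl group; C8 has C5 as a neighbour, and C5 bears a phenyl ring with a nitro group para to the junction. As drawn, from left to right, this step is a loss of dihydrogen from a cyclohexa-1,4-diene to an arene. The reactant `C[C:6]1=[C:5](c2ccc([N+](=O)[O-])cc2)[CH2:8][CH:10]=[CH:7][CH2:4]1` has a ring of six carbons, with C4 and C8 across it from each other and two ring atoms between them on either path. Its double bonds are C5-C6, whose carbons carry the two substituents, and C7-C10, whose carbons hold one hydrogen each. C7 is the remaining ring neighbour of C4, and C10 is the remaining ring neighbour of C8. The products are the arene `C[c:6]1[cH:4][cH:7][cH:10][cH:8][c:5]1-c1ccc([N+](=O)[O-])cc1` and dihydrogen `[H][H]`. Two bonds break, H8-C8 and C4-H4, one at each methylene carbon. One bond forms, H8-H4, joining the two departing hydrogens. C8-C5, C8-C10, C6-C4 and C4-C7 are drawn single in the reactant and gain double-bond character in the arene, where C5-C6 and C7-C10 are drawn as ring bonds of the benzene ring. C4 and C8 end up as ring carbons with one hydrogen each. All barriers rest on electronic energies from B3LYP-D3(BJ)/def2-SVP; the structures are the gas-phase ones throughout, and a solvent model is laid on them in single-point calculations; every barrier is taken from the reactant at its lowest located minimum. The barrier of this step is 45.2 kcal/mol in a conductor-like polarizable continuum model of acetonitrile, 45.4 kcal/mol in the SMD (solvation model based on density) continuum model of acetonitrile; the shift with the change of model is +0.2 kcal/mol. With 117 steps of this class counted, the barrier shifts by a median of +0.3 kcal/mol, in eight of ten steps by +0.2 kcal/mol to +0.3 kcal/mol; this step, itself counted, lies at the lower edge of that span. When a further step of the class is taken up, its barrier in the conductor-like model of acetonitrile plus 0.3 kcal/mol stands for the one in the SMD model of acetonitrile; the margin that goes with the estimate is 0.1 kcal/mol, the span's greatest distance from the median; the margin is on the shift alone, not on how true either model is. On the present step 45.2 kcal/mol plus 0.3 kcal/mol comes out at 45.5 kcal/mol; the barrier computed in the SMD model of acetonitrile is 45.4 kcal/mol, a distance of 0.1 kcal/mol, inside the margin; with nothing added the gap would be 0.2 kcal/mol.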